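`C[NH:2][CH:5]=O.C=[CH:1][NH:3]N>>C=[CH:1][NH:2]C.N[NH:3][CH:5]=O` shows two small molecules that exchange their nitrogen groups. One is a formamide with a methyl group on nitrogen, the other a vinyl group bonded to the inner nitrogen of a hydrazine unit. N2-C1 forms and C5-N3 forms, while N3-C1 breaks and N2-C5 breaks; the four reacting atoms close a ring of four atoms at the transition state. In the naming used below, partner A is `C=[CH:1][NH:3]N`, which bears C1 and N3, and partner B is `C[NH:2][CH:5]=O`, which bears N2 and C5. In the computed path, at either end of the path the molecules lie side by side in one complex.

In the order reactant end of the path, transition state, product end, the bonds that change have these Wiberg orders (IAO basis, at B3LYP-D3(BJ)/def2-SVP): N2-C1 0.00, 0.68, 1.20; C5-N3 0.01, 0.70, 1.25; N3-C1 1.17, 0.68, 0.00; N2-C5 1.27, 0.71, 0.00. In the mode that belongs to the single imaginary frequency of 565i cm-1 at the transition state, N2-C1 has the largest share of the stretching of the four forming and breaking bonds: 44%. N2-C1 joins the amide nitrogen, which carries the methyl group, to the vinyl carbon next to the terminal methylene group. Each partner has to open one bond to nitrogen while that nitrogen stays attached to its own remaining groups, a hydrogen and the amino group in partner A, a hydrogen and the methyl group in partner B. In the calculation, to reach its shape at the transition state partner A needs 47.8 kcal/mol of electronic energy and partner B 41.0 kcal/mol at B3LYP-D3(BJ)/def2-SVP in the gas phase: the larger part of the distortion is partner A's. Against this cost of distortion the calculation sets an electronic interaction energy of -29.8 kcal/mol between the two distorted partners at the transition state at B3LYP-D3(BJ)/def2-SVP in the gas phase.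

The IAO charges on the labelled atoms, at B3LYP-D3(BJ)/def2-SVP, in e, again at the reactant end of the path, the transition state and the product end: C1 -0.04, 0.03, -0.02; N3 -0.24, -0.12, -0.23; C5 0.31, 0.30, 0.30; N2 -0.31, -0.22, -0.31. N3 is the hydrazine nitrogen that bears one hydrogen; it sits between the terminal amino group and the vinyl carbon C1 in the reactant drawing, and between the same amino group and the formyl carbon C5 in the product drawing. For this atom, at the transition state N3 is more positive than at the reactant end of the path, by 0.12 e, and than at the product end, by 0.11 e. Summed without regard to sign, the charge on the labelled atoms is smaller at the transition state than at either end of the path. Added up over the changing bonds that end at one atom, the Wiberg orders at the reactant end of the path, at the transition state and at the product end come to: N3 (C5-N3 and N3-C1): 1.18, 1.38, 1.25, highest at the transition state. Where a labelled nitrogen or oxygen atom with two or more changing bonds is more positive at the transition state than at either end of the path, the sum of these bonds' orders is highest at the transition state, by 0.10 or more against both ends, in 97 of every 100 such atoms in the steps computed for this set as this one was, neither highest nor lowest by that much in 2, and lowest in 1; N3 belongs to the 97 with the highest sum at the transition state. For the exchange across the ring of C1, N2, C5 and N3 the calculation arrives at a barrier in electronic energy above the separated molecules at ωB97M-V/def2-TZVP//B3LYP-D3(BJ)/def2-SVP in the gas phase that comes to 60.6 kcal/mol.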